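Note to self, reading the drawing before anything else: `O=[c:7]1[o:2][c:6](-c2ccccc2)[n:9][n:5]1C1CC1>>O=[C:7]=[O:2].c1ccc([C:6]#[N+:9][N-:5]C2CC2)cc1`. A phenyl group sits on C6, a cyclopropyl group sits on N5, and C7 carries a carbonyl oxygen outside the ring. O2 and N9 carry no group at all. The reactant is one neutral molecule with no formal charges, built around a ring of five atoms: two carbons, two nitrogens and one oxygen. Going round it once: C7 is bonded to O2, O2 to C6, C6 to N9 by a double bond, N9 to N5, and N5 back to C7. So the carbonyl carbon C7 has both O2 and N5 as ring neighbours, and the phenyl-bearing C6 has O2 and N9. The drawing shows one molecule going to two, and no new bond between atoms that were apart in the reactant. The ring opens at two places in the same step: C6-O2 breaks and N5-C7 breaks. C7 departs with its carbonyl oxygen and with O2 as carbon dioxide, and C7-O2 rises to a double bond. The second product is an open chain, and what is new in it is a triple bond C6-N9, a formal positive charge on N9 and a formal negative charge on N5.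

Of this reaction's class 34 reactions are computed by us and summarised on a card (the numbers of one class's reactions, counted together); each is, as drawn, a loss of carbon dioxide from a 1,3,4-oxadiazol-2(3H)-one to a nitrile imine; without exception they start from a 3-methyl-1,3,4-oxadiazol-2-one with a group at position 5, a 3-ethyl-1,3,4-oxadiazol-2-one with a carbon group at position 5, a 5-methyl or 5-phenyl-1,3,4-oxadiazol-2-one with a group on nitrogen 3, or a 5-methyl-3-phenyl-1,3,4-oxadiazol-2-one with a group in the meta position. All energies here are electronic, at ωB97M-V/def2-TZVP//B3LYP-D3(BJ)/def2-SVP in the gas phase, and a barrier is measured from the minimum at the reactant end of the path. From 57.0 kcal/mol to 61.1 kcal/mol run the middle eight tenths of the card's barriers; the median of all is 58.8 kcal/mol. Tried on its own members, each left out in turn, the median of the others misses the calculated barrier by 1.6 kcal/mol on the mean; 79% of these estimates lie within two kcal/mol. Left out in its turn, this reaction is given 58.8 kcal/mol. This reaction's barrier from the calculation itself is 61.3 kcal/mol. Of the card's barriers eight in ten fill a range, and this one lies over its upper end. The estimate stands 2.5 kcal/mol too low, which is larger than the 1.6 kcal/mol that the card errs by on the mean. At the saddle point, in eight of ten of the card's reactions C6-O2 measures between 2.30 Å and 2.52 Å; the card's estimate is 2.47 Å, the calculated length 2.47 Å; in eight of ten of the card's reactions N5-C7 measures between 1.65 Å and 1.76 Å; the card's estimate is 1.67 Å, the calculated length 1.67 Å.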